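In `CN(C)C(=O)[C@H:3]1[CH2:9][C:7](=O)[O:8]1>>CN(C)C(=O)[CH:3]=[O:8].O=[C:7]=[CH2:9]`, C9-C3 and O8-C7 break, C3-O8 rises to a double bond and C9-C7 rises to a double bond. The step drawn here, read from left to right, is a [2+2] cycloreversion of a beta-lactone to a ketene and a carbonyl compound.

What is the reactant? The reactant `CN(C)C(=O)[C@H:3]1[CH2:9][C:7](=O)[O:8]1` holds a four-membered ring of C3, C9, C7 and O8. O8 is the ring oxygen, joined to C3 and C7. C7 also carries a carbonyl oxygen outside the ring. C9 is a methylene carbon between C3 and C7. C3 is a stereocentre and bears one hydrogen and the dimethylamide group.

Which atoms go to which product? C3 and O8 go to one molecule, C9 and C7 to the other.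

What is the first product? In `CN(C)C(=O)[CH:3]=[O:8]`, O8 is the oxygen of an aldehyde carbonyl at C3, and C3 is joined directly to the carbonyl carbon of the dimethylamide group. C3 is no stereocentre here.

What is the second product? The ketene `[CH2:9]=[C:7]=O` has C9 as its methylene end, and C7 stands between C9 and its carbonyl oxygen. No atom in the three structures carries a formal charge.

The barriers told here are electronic energies, all at B3LYP-D3(BJ)/def2-SVP; nothing was optimised in a solvent model: the gas-phase geometries are kept, and the energy in such a model is computed on them as they are; every barrier is taken from the reactant at its lowest located minimum. This step's barrier is 57.2 kcal/mol in a conductor-like polarizable continuum model of acetonitrile and 57.7 kcal/mol in the SMD (solvation model based on density) continuum model of acetonitrile: a change of +0.5 kcal/mol. With 167 steps of this class counted, the same change of model shifts the barrier by +0.5 kcal/mol in the median, and by +0.3 kcal/mol to +0.8 kcal/mol in eight of ten; this step belongs to those counted and lies within that span. For a further step that belongs to this class, add 0.5 kcal/mol to the value in the conductor-like model of acetonitrile, and the result estimates that step's barrier in the SMD model of acetonitrile, plus or minus 0.3 kcal/mol, the span's greatest distance from the median; the margin speaks of the shift alone and leaves open whether either model is right; more than half of the median shift is margin here (0.3 kcal/mol of 0.5 kcal/mol): the direction carries to a further step, the size much less so. Put to this step, the rule gives 57.2 kcal/mol plus 0.5 kcal/mol, or 57.7 kcal/mol: to the tenth the barrier computed in the SMD model of acetonitrile; without the 0.5 kcal/mol of the rule the gap is 0.5 kcal/mol.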